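On seeing `Clc1cccc(/[CH:6]=[S+:9]/[O-:3])c1.CS[C:2]#[C:7]C>>CS[C:2]1=[C:7](C)[C@H:6](c2cccc(Cl)c2)[S:9][O:3]1`, the forecaster thought of the sulfine as the dipole and of the alkyne as the dipolarophile. As drawn, from left to right, this step is a 1,3-dipolar cycloaddition of a sulfine (a thiocarbonyl oxide) to an alkyne. Partner A is `[O-:3]/[S+:9]=[CH:6]/c1cccc(Cl)c1`, which bears O3, C6 and S9, and partner B is `C[C:7]#[C:2]SC`, which bears C2 and C7. In the drawing, S9 carries a formal positive charge and O3 a formal negative charge, and C6 bears a hydrogen and the chlorophenyl ring. The alkyne carries the methylthio group on C2 and a methyl group on C7. Two bonds form, C6-C7 and O3-C2, and they close a five-membered ring made of C2, C7, C6, S9 and O3. C6-S9 drops to a single bond, and the triple bond between C2 and C7 appears as a double bond in the drawn product.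

From the structures, the methylthio group would donate lone-pair density into the triple bond, which would make the remote carbon C7 the nucleophilic end. C2 should then be able to carry positive character. The forecaster reasoned that the aryl group and the cationic sulfur would make C6 the electrophilic end of the sulfine, and that O3 would bring the negative charge to the other end. C7 should therefore attack C6 first, and O3 should close onto C2 behind it. The forecaster expected the carbon-carbon bond to be the more advanced of the two at the transition state and the oxygen-carbon bond to lag clearly. That lag was expected to be reinforced because a sulfur-substituted carbon could tolerate a developing cation. For the height of the barrier, an alkyne was thought to be a stiffer and less reactive dipolarophile than an alkene. The dipole would also have to bend. The free-energy price of bringing two molecules into an ordered cyclic arrangement would come on top of the electronic cost. The forecaster judged that these costs would fix the barrier above the complex of the two molecules. It concluded that the transition state would be central, since the carbon-carbon bond should already be substantially formed.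

The optimised saddle point has a single imaginary frequency of 373i cm-1, and the path has a single stage. What do the two new contacts look like there? The carbon end of the ring shows C6-C7 measuring 2.04 Å at the transition state, set against C6-C7 measuring 1.52 Å at the product end of the path. The blind forecast of 2.15 Å for C6-C7 at the transition state was 0.11 Å too long, which counts as a hit. At the oxygen end the calculation has O3-C2 measuring 2.60 Å, set against O3-C2 measuring 1.36 Å at the product end of the path. The blind forecast of 2.45 Å for O3-C2 at the transition state was 0.15 Å too short, which counts as a hit.

Distances alone leave open how much bonding has developed, and the electron distribution can be asked about that. By bond order is meant the Wiberg bond order in the IAO basis, by charge the IAO charge, at B3LYP-D3(BJ)/def2-SVP. The saddle point carries a bond order of 0.44 for C6-C7 at the transition state and a bond order of 0.17 for O3-C2. Among the bonds already present in the partners, the same structure has a bond order of 1.21 for C6-S9, a bond order of 2.26 for C7-C2 and a bond order of 1.14 for O3-S9. How far along the path do these values lie? C6-C7 has made 45% of its change in bond order, and O3-C2 has made 16% of its change in bond order. At the transition state, C6-C7 is further along than O3-C2. Along the path C6-C7 changes before O3-C2. The motion across the saddle point tells the same kind of thing in another way: of the stretching of the two forming bonds in the imaginary mode, C6-C7 makes up 90%. The two forming bonds have made 30% of their change in bond order on average at the transition state. The blind forecast that the transition state would be central does not hold: the saddle point is early.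

Which frontier orbitals face each other across the new bonds? The sulfine side offers the HOMO of partner A at -6.4 eV at B3LYP-D3(BJ)/def2-SVP and the LUMO of partner A at -2.8 eV at B3LYP-D3(BJ)/def2-SVP. The alkyne side offers the HOMO of partner B at -5.8 eV at B3LYP-D3(BJ)/def2-SVP and the LUMO of partner B at 0.2 eV at B3LYP-D3(BJ)/def2-SVP. The gap from the HOMO of partner A to the LUMO of partner B at B3LYP-D3(BJ)/def2-SVP, 6.6 eV, is larger than the gap from the HOMO of partner B to the LUMO of partner A at B3LYP-D3(BJ)/def2-SVP, 2.9 eV. At the saddle point, partner B has given up 0.18 e of charge at the transition state, and partner A has taken up 0.18 e of charge at the transition state.

The energies remain, and they need a convention. Unless something else is named, an energy here is a free energy (low modes after Grimme, 1 atm) at ωB97M-V/def2-TZVP on geometries from B3LYP-D3(BJ)/def2-SVP in the gas phase, and a barrier is counted from the complex of the two partners. The cost of reshaping the two molecules comes first: the electronic distortion energy of partner A at B3LYP-D3(BJ)/def2-SVP in the gas phase, 11.8 kcal/mol, and that of partner B, 12.7 kcal/mol, are about the same. Opposite that cost stands an electronic interaction energy of -18.5 kcal/mol between the two distorted partners at the transition state at B3LYP-D3(BJ)/def2-SVP in the gas phase. Beyond the saddle point the ring is closed, and the two ends of the path are separated by a reaction energy of -39.1 kcal/mol in free energy (low modes after Grimme, 1 atm) between the minima at the two ends of the path at ωB97M-V/def2-TZVP//B3LYP-D3(BJ)/def2-SVP in the gas phase. How high is the climb from the complex itself? Keeping the structures of the saddle point and of the minima on both sides as B3LYP-D3(BJ)/def2-SVP gave them, the barrier in free energy (low modes after Grimme, 1 atm) above the complex of the two partners in the gas phase is 19.8 kcal/mol at B3LYP-D3(BJ)/def2-SVP, 20.0 kcal/mol at B3LYP/6-31G(d), 18.6 kcal/mol at B3LYP-D3(BJ)/6-31G(d), 26.6 kcal/mol at M06-2X/def2-TZVP and 27.0 kcal/mol at ωB97M-V/def2-TZVP. The blind forecast of 24.0 kcal/mol for the barrier in free energy (low modes after Grimme, 1 atm) above the complex of the two partners at ωB97M-V/def2-TZVP//B3LYP-D3(BJ)/def2-SVP in the gas phase was 3.0 kcal/mol too low.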